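`CC[CH:3]=[C:9]=O.CC(C)C=[C:5]=[O:6]`

The new bond C3-C5 forms between two carbons, one from each molecule, and the new bond C9-O6 forms between a carbon of one molecule and the oxygen of the other. C3-C9 drops to a single bond, and C5-O6 drops to a single bond. As drawn, no bond breaks outright. The whole change reads `CC[CH:3]=[C:9]=O.CC(C)C=[C:5]=[O:6]>>CC[C@@H:3]1[C:9](=O)[O:6]/[C:5]1=C/C(C)C`.

The two molecules are ethylketene, `CC[CH:3]=[C:9]=O`, and isopropylketene, `CC(C)C=[C:5]=[O:6]`. Each is a chain of carbon, carbon and oxygen joined by two double bonds, with one alkyl group and one hydrogen on the outer carbon. In ethylketene the outer carbon is C3, which carries the ethyl group directly, and the central carbon is C9. Its oxygen takes no new bond and stays on C9. In isopropylketene the central carbon is C5 and the oxygen is O6. The outer carbon of this molecule takes no new bond; it carries the isopropyl group and stands right next to C5.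

The product is `CC[C@@H:3]1[C:9](=O)[O:6]/[C:5]1=C/C(C)C`. It holds a four-membered ring, and that ring is a cyclic ester. Going round it, the ring members are C3, C9, O6 and C5. C3 keeps its ethyl group and its hydrogen, and as drawn it is a stereocentre. C9 is now the carbonyl carbon of the ester, with its own oxygen outside the ring. O6 is the ring oxygen, placed between C9 and C5. C5 keeps its double bond to the outer carbon of isopropylketene, which now stands outside the ring and still carries the isopropyl group and one hydrogen.

As drawn, this reaction is a [2+2] cycloaddition of two ketenes to a 4-alkylidene beta-lactone (the diketene type); a card of that class is counted over 35 such reactions that we have computed ourselves, each with a path that joins its two ends; all of them pair two monosubstituted ketenes, lie outside the larger kinds of varied group among these, and have 11 to 14 non-hydrogen atoms in all. The level is ωB97M-V/def2-TZVP//B3LYP-D3(BJ)/def2-SVP in the gas phase, the energies are electronic, and a barrier counts from the separated molecules. The card's barriers have a median of 18.5 kcal/mol; eight of ten lie between 11.2 kcal/mol and 25.5 kcal/mol. How far such an estimate carries, the members show: left out in turn and given the median of the others, they are missed by 4.8 kcal/mol on the mean; for 26% of them the estimate lies within two kcal/mol. Made without this reaction, the estimate is 18.4 kcal/mol. Calculated, the barrier is 21.0 kcal/mol. Among the card's barriers this one lies inside the span that holds eight of ten. The estimate is 2.6 kcal/mol too low; this miss is smaller than the card's mean error, 4.8 kcal/mol. At the saddle point, for C3-C5 the card's middle eight tenths run from 1.63 Å to 1.89 Å, the card's estimate is 1.72 Å, the calculated length 1.64 Å; for C9-O6 the card's middle eight tenths run from 2.35 Å to 2.48 Å, the card's estimate is 2.41 Å, the calculated length 2.42 Å. Judged by how far the bond changes have come, the transition state is central.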